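On seeing the structures the forecaster thought of a formyl group that would walk from oxygen onto a ring carbon. The reactant is `C[CH:8]1C[C:5]1(N)[O:7][CH:3]=O` and the product is `C[CH:8](C[C:5](N)=[O:7])[CH:3]=O`. In the reactant C5 and C8 are two corners of a three-membered ring. C5 carries an amino group and the oxygen O7, and O7 carries the formyl carbon C3. C8 carries a methyl group. Between the two drawings C5-C8 breaks, C3-O7 breaks and C8-C3 forms. In the product the ring is gone, C5 and O7 make up the carbonyl group of an amide, and C3 sits on C8 as an aldehyde. The four reacting atoms C8, C5, O7 and C3 form a ring of four at the saddle point.

The forecaster reasoned that a shift through so small a cycle should be costly because orbital overlap there would be poor. It reasoned that several features should take some of that cost away. The forecaster thought that opening the small ring would release energy as the ring bond lengthened. It reasoned that positive character at C5 would be spread onto nitrogen and oxygen, so the ring bond was expected to stretch with ease. The forecaster argued that the methyl-bearing carbon would carry negative character poorly, so the incoming formyl carbon should have to help it. From this the forecaster concluded that the ring bond would be well stretched at the saddle point, while the bond from formyl carbon to oxygen was expected to be only partly broken. The forecaster judged that the product should be the better-off side, and it reasoned that this would pull the saddle point toward the reactant. It reasoned that the acyl transfer would nonetheless need much reorganisation, so the saddle point was expected to be central. For the barrier the forecaster expected something below an unassisted shift of this kind.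

Now the geometry. The calculation gives, for the saddle point, lengths of 2.02 Å for C5-C8 and 1.52 Å for C3-O7 and 2.25 Å for C8-C3 at the transition state. A word on definitions comes next: bond orders are Wiberg bond orders in the IAO basis and charges are IAO charges, at B3LYP-D3(BJ)/def2-SVP on the data set's geometries. For the ring bond the calculation gives a C5-C8 bond order of 0.33 at the transition state, and C5-C8 has made 65% of its change in bond order. For the bond from the formyl carbon to oxygen it gives a C3-O7 bond order of 0.72, and C3-O7 has made 36% of its change in bond order. For the new carbon-carbon bond, C8-C3 has made 33% of its change in bond order. Over all three, on average the three forming and breaking bonds stand at 45% of their change in bond order. The charges that the calculation gives are 0.42 e on C5 and -0.24 e on C8.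

The next question is how high the saddle point stands, and here a convention is needed: barriers are counted from the reactant as the data set optimised it on its own; unless something else is named they are given in electronic energy, in the gas phase, at B3LYP-D3/TZVP. The RGD1 data set gives the energies, at B3LYP-D3/TZVP; ours, on the set's geometries, are the bond orders and charges, at B3LYP-D3(BJ)/def2-SVP; the set assigned the saddle point to this reaction with a trained classifier, and it reports no path followed from it at a DFT level. The data set lists this step in the opposite direction: the side told here as the reactant is the one that it lists as the product, and the barrier told here is counted from the data set's own energies of the saddle point and of that side. The calculation gives a barrier in electronic energy at B3LYP-D3/TZVP in the gas phase (above the reactant as the data set optimised it on its own) that comes to 46.7 kcal/mol. Between the two sides it gives a -27.7 kcal/mol reaction energy in electronic energy at B3LYP-D3/TZVP in the gas phase (between the molecules of the two sides, each as the data set optimised it on its own). For the way back it gives a 74.4 kcal/mol reverse barrier in electronic energy at B3LYP-D3/TZVP in the gas phase (above the product as the data set optimised it on its own).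

Now the verdicts, item by item. On the ring bond: the blind forecast of 2.15 Å for C5-C8 at the transition state came out 0.13 Å too long, which counts as a hit. On the bond from formyl carbon to oxygen: the forecast of 1.90 Å for C3-O7 came out 0.38 Å too long. On the look of the saddle point: the blind forecast that the transition state would be central holds: the transition state is central. On the barrier: the blind forecast of 34.0 kcal/mol for the barrier in electronic energy at B3LYP-D3/TZVP in the gas phase (above the reactant as the data set optimised it on its own) came out 12.7 kcal/mol too low.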